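How high is the barrier of this step, and how much does the number depend on the level of theory?

Let's start with the drawing: `F[B-:4](F)([CH2:5][CH:2]=[CH2:3])[N+:7](C1OCCO1)=[CH2:9]>>F[B:4](F)[N:7](C1OCCO1)[CH2:9][CH2:3][CH:2]=[CH2:5]`. In the reactant, B4 carries a formal negative charge and two fluorines. It also holds a chain of three carbons through C5, with the double bond between C2 and C3 at the far end of that chain. Next to boron stands N7, with a formal positive charge and a double bond to the methylene end C9. N7 also bears a saturated ring of five atoms, two of them oxygens, joined through the carbon between those oxygens.

Now compare the two sides of the arrow. C3-C9 forms and C5-B4 breaks. C2-C5 rises to a double bond, while C3-C2 and N7-C9 each drop to a single bond. As drawn, from left to right, this step is a transfer of the allyl group from boron to the imine carbon within the adduct of an allylborane with an imine, over a ring of six, giving an aminoborane. At the saddle point the reacting atoms form a ring of six atoms, in a chair shape.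

The saddle point and the minima on both sides were optimised at B3LYP-D3(BJ)/def2-SVP, and every other level is a single point on those geometries. That leaves three questions. What does the step cost at the level of its geometry? What do the other levels give for the same structures? How far does each value lie from the one we began with?

Here the level is B3LYP-D3(BJ)/def2-SVP in the gas phase, energies are told in electronic energy and a barrier is measured from the reactant at its lowest located minimum, save where something else is named. On that footing the step faces a barrier of 3.9 kcal/mol in electronic energy above the reactant at its lowest located minimum at B3LYP-D3(BJ)/def2-SVP in the gas phase. Take the other levels one basis set after another, then the remaining functional. The series opens with a barrier of 4.5 kcal/mol in electronic energy above the reactant at its lowest located minimum at M06-2X/6-31G(d)//B3LYP-D3(BJ)/def2-SVP in the gas phase. Next comes a barrier of 6.0 kcal/mol in electronic energy above the reactant at its lowest located minimum at M06-2X/6-311+G(d,p)//B3LYP-D3(BJ)/def2-SVP in the gas phase. The third single point gives a barrier of 6.2 kcal/mol in electronic energy above the reactant at its lowest located minimum at M06-2X/def2-TZVP//B3LYP-D3(BJ)/def2-SVP in the gas phase. The series closes with a barrier of 6.9 kcal/mol in electronic energy above the reactant at its lowest located minimum at ωB97M-V/def2-TZVP//B3LYP-D3(BJ)/def2-SVP in the gas phase.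

The product end of the path has its own series, in the same order. The step starts from a -27.1 kcal/mol reaction energy in electronic energy between the reactant and the product, each at its lowest located minimum at B3LYP-D3(BJ)/def2-SVP in the gas phase. The next entry is a -29.8 kcal/mol reaction energy in electronic energy between the reactant and the product, each at its lowest located minimum at M06-2X/6-31G(d)//B3LYP-D3(BJ)/def2-SVP in the gas phase. After it stands a -27.2 kcal/mol reaction energy in electronic energy between the reactant and the product, each at its lowest located minimum at M06-2X/6-311+G(d,p)//B3LYP-D3(BJ)/def2-SVP in the gas phase. Then comes a -28.5 kcal/mol reaction energy in electronic energy between the reactant and the product, each at its lowest located minimum at M06-2X/def2-TZVP//B3LYP-D3(BJ)/def2-SVP in the gas phase. The series ends with a -27.9 kcal/mol reaction energy in electronic energy between the reactant and the product, each at its lowest located minimum at ωB97M-V/def2-TZVP//B3LYP-D3(BJ)/def2-SVP in the gas phase.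

That leaves the third question, so return to the barrier and hold each level against the geometry's own. For the opening level of the series, in electronic energy in the gas phase, the change from B3LYP-D3(BJ)/def2-SVP to M06-2X/6-31G(d)//B3LYP-D3(BJ)/def2-SVP moves the barrier, counted from the reactant at its lowest located minimum, by 0.6 kcal/mol: the two values count as about the same. For the next basis set, in electronic energy in the gas phase, the change from B3LYP-D3(BJ)/def2-SVP to M06-2X/6-311+G(d,p)//B3LYP-D3(BJ)/def2-SVP raises the barrier, counted from the reactant at its lowest located minimum, by 2.1 kcal/mol. With the third, in electronic energy in the gas phase, the change from B3LYP-D3(BJ)/def2-SVP to M06-2X/def2-TZVP//B3LYP-D3(BJ)/def2-SVP raises the barrier, counted from the reactant at its lowest located minimum, by 2.3 kcal/mol. Finally, for the remaining functional, in electronic energy in the gas phase, the change from B3LYP-D3(BJ)/def2-SVP to ωB97M-V/def2-TZVP//B3LYP-D3(BJ)/def2-SVP raises the barrier, counted from the reactant at its lowest located minimum, by 3.0 kcal/mol.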